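Hydrogen is the one substituent on the reacting atoms of the nitrile imine, and a single methylene link separates the alkene from its imide ring: `[CH:9]#[N+:6][NH-:7].O=C1C=CC(=O)N1C[CH:3]=[CH2:2]>>O=C1C=CC(=O)N1C[C@@H:3]1[CH:9]=[N:6][NH:7][CH2:2]1`. The step drawn here, read from left to right, is a 1,3-dipolar cycloaddition of a nitrile imine to an alkene. The nitrile imine is a chain of three heavy atoms: C9, N6 and N7. C9 bears one hydrogen and is joined by a triple bond to N6. N6 bears a formal positive charge and no hydrogen, and a single bond joins it to N7, which bears one hydrogen and a formal negative charge. The molecule is neutral overall, with C9 and N7 as its two ends. The alkene partner has its carbon-carbon double bond, C3-C2, at the end of a chain. C2 is a terminal methylene carbon with two hydrogens. C3 bears one hydrogen and a methylene group, and that methylene group is attached to the nitrogen of a maleimide ring. This five-membered ring has a carbonyl group on each side of its nitrogen and a carbon-carbon double bond of its own; it stands unchanged on both sides of the equation. Two bonds form: C9-C3 joins the carbon end of the nitrile imine to the substituted alkene carbon, and N7-C2 joins its nitrogen end to the methylene terminus. C9-N6 drops to a double bond and C3-C2 drops to a single bond, while N6-N7 is drawn single on both sides. The product holds a new five-membered ring of C3, C9, N6, N7 and C2, free of formal charges, in which N7 keeps its hydrogen and C3 is a stereocentre bearing the methylene link to the imide. On geometries from B3LYP-D3(BJ)/def2-SVP throughout: electronic energies in the gas phase, with barriers from the separated molecules. This step's barrier is 2.6 kcal/mol at B3LYP-D3(BJ)/def2-SVP and 6.6 kcal/mol at ωB97M-V/def2-TZVP: it moves by +4.0 kcal/mol. In its class, 173 steps computed alike, the same change comes to +3.7 kcal/mol in the median and to between +3.0 kcal/mol and +5.3 kcal/mol in eight of ten: this step lies inside that span. The barrier at B3LYP-D3(BJ)/def2-SVP with the class's median added came within 1.6 kcal/mol of the barrier at ωB97M-V/def2-TZVP in eight of ten or more of these steps: allow for as much on a next step of the class. Held against this step: the sum, 6.3 kcal/mol, lies 0.3 kcal/mol from the barrier at ωB97M-V/def2-TZVP, 6.6 kcal/mol: inside the allowance.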